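In `C/[CH:1]=[CH:8]/COC/[CH:4]=[C:9](\C(F)(F)F)[CH:5]=[CH2:7]>>C[C@@H:1]1[CH2:7][CH:5]=[C:9](C(F)(F)F)[C@@H:4]2COC[C@H:8]21` two bonds have to be made, C7-C1 and C4-C8. No pair of atoms comes apart in the drawing. C7-C5 drops to a single bond, C9-C4 drops to a single bond and C1-C8 drops to a single bond, while C5-C9 rises to a double bond.

What do these changes build? In the reactant, the double bonds C9-C4 and C7-C5 are joined through C5-C9, and the trifluoromethyl group stands on C9. The other double bond, C1-C8, carries a methyl group on C1. A tether of two methylene groups around one oxygen atom links C8 to C4. In the product, C1, C7, C5, C9, C4 and C8 make up a six-membered ring. The tether and C4-C8 close a five-membered ring, and the two rings share C4-C8.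

The step drawn here, read from left to right, is an intramolecular Diels-Alder reaction.

Where does the geometry of the saddle point come from? The saddle point and the minima on both sides were optimised at B3LYP-D3(BJ)/def2-SVP in gas phase, and each other level here is a single point on those geometries. The ring fusion at the saddle point is trans. How high is the barrier at each level, and how far does the number differ from one level to the next?

The geometry's own level comes first. What follows is electronic energy at B3LYP-D3(BJ)/def2-SVP in the gas phase wherever nothing else is named, with each barrier counted from the reactant at its lowest located minimum. For this step the calculation gives a barrier of 18.4 kcal/mol in electronic energy above the reactant at its lowest located minimum at B3LYP-D3(BJ)/def2-SVP in the gas phase. From reactant to product there is a reaction energy in electronic energy between the separate, relaxed molecules of the two sides at B3LYP-D3(BJ)/def2-SVP in the gas phase that comes to -39.2 kcal/mol.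

What does ωB97M-V/def2-TZVP make of these structures? Its single points put the step at a barrier of 23.0 kcal/mol in electronic energy above the reactant at its lowest located minimum at ωB97M-V/def2-TZVP//B3LYP-D3(BJ)/def2-SVP in the gas phase. Set against B3LYP-D3(BJ)/def2-SVP, ωB97M-V/def2-TZVP//B3LYP-D3(BJ)/def2-SVP raises the barrier, counted from the reactant at its lowest located minimum, by 4.6 kcal/mol, both in electronic energy in the gas phase. For reactant and product, the computed result is a reaction energy in electronic energy between the separate, relaxed molecules of the two sides at ωB97M-V/def2-TZVP//B3LYP-D3(BJ)/def2-SVP in the gas phase that comes to -42.8 kcal/mol.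

How high does the saddle point stand in the last set of single points? The answer is a barrier of 22.6 kcal/mol in electronic energy above the reactant at its lowest located minimum at ωB97X-D/6-311+G(d,p)//B3LYP-D3(BJ)/def2-SVP in the gas phase. Set against B3LYP-D3(BJ)/def2-SVP, ωB97X-D/6-311+G(d,p)//B3LYP-D3(BJ)/def2-SVP raises the barrier, counted from the reactant at its lowest located minimum, by 4.3 kcal/mol, both in electronic energy in the gas phase. The two ends of the step are separated by a reaction energy in electronic energy between the separate, relaxed molecules of the two sides at ωB97X-D/6-311+G(d,p)//B3LYP-D3(BJ)/def2-SVP in the gas phase that comes to -44.2 kcal/mol.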